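Let's start at the reactant end of the path and take the molecule as it stands on the board. Here is the whole step, left side and right side, with the reacting atoms labelled: `CO[B:2](OC)[CH2:9][C:8](C(C)C)=[O:3]>>CO[B:2](OC)[O:3][C:8](C(C)C)=[CH2:9]`. Take the left side first. What do you see on boron? B2 carries two methoxy groups and one carbon, C9. And what is C9? It is a methylene carbon, and its other heavy neighbour is C8. C8 carries the isopropyl group and a double bond to O3, and it has no hydrogen. O3 is joined to C8, and C8 to C9, so O3 has no bond to B2 on this side. Now the right side. B2 has three oxygens around it: the two of the methoxy groups and O3. C9 is a methylene end again, now doubly bonded to C8. The methoxy groups and the isopropyl group are drawn alike on both sides, so you can leave them out of your reckoning.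

The step drawn here, read from left to right, is a 1,3-shift of boron from carbon to oxygen in an alpha-boryl ketone.

What has to change, then? B2-O3 forms and B2-C9 breaks. C8-O3 drops to a single bond and C9-C8 rises to a double bond. You now have the atoms to watch: B2, O3, C8 and C9.

For the walk along the path, energies are given in electronic energy at B3LYP-D3(BJ)/def2-SVP in the gas phase, unless something else is named, and a barrier is counted from the minimum at the reactant end of the path, and the bond orders are of Wiberg's kind, in the IAO basis.

Where along the path does the transition state lie? The calculation finds that the transition state comes at 40% of the stretch of the path in which the bonds change. Look at B2 there, with O3 on one side and C9 on the other: what do its two changing bonds show? In the calculation, 40% into the stretch of the path in which the bonds change, the electronic energy at B3LYP-D3(BJ)/def2-SVP in the gas phase stands at 28.0 kcal/mol above the minimum at the reactant end of the path; B2-O3 is 1.59 Å long (bond order 0.64), B2-C9 is 1.87 Å long (0.52). How much of their change in bond order have B2-O3 and B2-C9 made at the transition state? The two forming and breaking bonds have made 52% of their change in bond order at the transition state, on average: by that measure (under 40% early, over 60% late) it is central; where it lies on the way, in per cent of the stretch, is another measure. How high is the climb to that arrangement of B2, O3 and C9? The climb comes out as a 28.0 kcal/mol barrier in electronic energy above the minimum at the reactant end of the path at B3LYP-D3(BJ)/def2-SVP in the gas phase. Beside it stands a 25.5 kcal/mol barrier in electronic energy above the minimum at the reactant end of the path at ωB97M-V/def2-TZVP//B3LYP-D3(BJ)/def2-SVP in the gas phase. For the shift of B2, the path runs in one stage.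

Now go on along the path and turn to C9 and B2 once more: what is left of B2-C9? On the computed path, 99% into the stretch of the path in which the bonds change, the electronic energy at B3LYP-D3(BJ)/def2-SVP in the gas phase stands at 2.0 kcal/mol above the minimum at the reactant end of the path; B2-O3 is 1.40 Å long (bond order 0.97), B2-C9 is 2.70 Å long (0.02). The point at 99% of that stretch is not the path's end: its energy stands 12.8 kcal/mol above the minimum at the product end of the path. The calculation gives the step a reaction energy of -10.8 kcal/mol in electronic energy between the minima at the two ends of the path at B3LYP-D3(BJ)/def2-SVP in the gas phase.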